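I begin with what the forecaster had. It saw the structures, the bonds that change, the level and the medium. It saw no energy, no distance at the saddle point and no bond order. I read the same drawing now: `CC[C:1](=O)[O:2]/[CH:8]=[N:5]/c1ccc(Cl)cc1>>CC[C:1](=O)[N:5](c1ccc(Cl)cc1)[CH:8]=[O:2]`. The step drawn here, read from left to right, is a Mumm rearrangement.

On the left, C1 carries the ethyl group and a carbonyl oxygen, and it is bonded to O2. O2 is bonded to C8, and C8 is double-bonded to N5. N5 bears the aryl ring, with chlorine para to it. On the right, C1 is bonded to N5, and N5 still holds C8 and the ring. C8 is now double-bonded to O2.

I commit to the bookkeeping. N5-C1 forms. O2-C1 breaks. C8-N5 drops to a single bond. C8-O2 rises to a double bond. O2 and N5 are both joined to C8, and the acyl group moves between them. The ethyl group, the ring and the hydrogen on C8 stay as drawn.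

Three questions stand open. How high is the barrier? How long are the two changing bonds at the transition state? Where on the path does it stand?

I follow the forecaster's reasoning now. The forecaster pictured the lone pair of N5 adding to C1 and O2-C1 lengthening in one motion. It judged N5 a moderate nucleophile. It reasoned that the aryl ring would conjugate the lone pair and that the chlorine would pull density away. The forecaster mistook the propanoyl carbonyl for an unactivated and modest electrophile, though this O-acyl imidate is an activated acyl donor, much like an anhydride. It argued that the cyclic geometry would force a poor attack angle. The forecaster assumed that nothing would assist the transfer. In its view, all of this should add to the barrier. The forecaster expected the step to release energy on its way to the product. It inferred a central transition state because the transfer should also be tight. At that point both partial bonds should be stretched. It expected N5-C1 to be a bit longer than O2-C1.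

I fix these points in my mind and turn to the calculation.

The energy comes first. What follows is electronic energy at ωB97M-V/def2-TZVP on geometries from B3LYP-D3(BJ)/def2-SVP in the gas phase, with each barrier counted from the reactant at its lowest located minimum, wherever nothing else is named. The climb comes out as a 24.5 kcal/mol barrier at ωB97M-V/def2-TZVP//B3LYP-D3(BJ)/def2-SVP in the gas phase, in electronic energy, above the reactant at its lowest located minimum. The blind forecast of 28.0 kcal/mol for the barrier in electronic energy above the reactant at its lowest located minimum at ωB97M-V/def2-TZVP//B3LYP-D3(BJ)/def2-SVP in the gas phase proved 3.5 kcal/mol too high. For the step from end to end I have a reaction energy of -11.6 kcal/mol at ωB97M-V/def2-TZVP//B3LYP-D3(BJ)/def2-SVP in the gas phase, in electronic energy, between the reactant and the product, each at its lowest located minimum.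

Now the saddle point itself. It has a single imaginary frequency of 331i cm-1. Of the stretching of the two forming and breaking bonds in the imaginary mode, N5-C1 makes up 37%. Of the stretching of the two forming and breaking bonds in the imaginary mode, O2-C1 makes up 63%.

Next come the distances. I start with the forming bond. The optimised path has an N5-C1 distance of 1.43 Å at the product end of the path. Going back along the path, I reach an N5-C1 distance of 1.94 Å at the transition state. The forecast of 1.95 Å for N5-C1 proved 0.01 Å too long, which counts as a hit.

The breaking bond comes next. I read an O2-C1 distance of 1.41 Å at the reactant end of the path. Moving along the path, I reach an O2-C1 distance of 1.84 Å at the transition state. The forecast of 1.85 Å for O2-C1 proved 0.01 Å too long, which counts as a hit.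

For the remaining numbers, by bond order is meant the Wiberg bond order in the IAO basis, by charge the IAO charge, at B3LYP-D3(BJ)/def2-SVP. The saddle point carries a bond order of 0.39 for N5-C1 at the transition state and a bond order of 0.41 for O2-C1. The two bonds at C8 carry a bond order of 1.39 for C8-O2 and a bond order of 1.51 for C8-N5.

I take the charges atom by atom. I have N5 with a charge of -0.32 e at the reactant end of the path, then N5 with a charge of -0.28 e at the transition state. I have O2 with a charge of -0.32 e at the reactant end of the path, then O2 with a charge of -0.42 e at the transition state. I have C1 with a charge of 0.53 e at the reactant end of the path, then C1 with a charge of 0.50 e at the transition state.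

How far has each bond come? N5-C1 has covered 37% of the way to its product bond order. O2-C1 has covered 55% of the way to its product bond order. On average the two forming and breaking bonds stand at 46% of their change in bond order. On the place of this saddle point along the path, the blind forecast that the transition state would be central holds: this is a central transition state.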